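The problem as it is set concerns the reaction `N[CH:6]=[O:3].C=[CH:1][N:9](N)[NH2:2]>>C=[CH:1][CH:6](N)[OH:3].[H]/[N:2]=[N:9]\N`, in which `N[CH:6]=[O:3]` and `C=[CH:1][N:9](N)[NH2:2]` give `C=[CH:1][CH:6](N)[OH:3]` and `[H]/[N:2]=[N:9]\N`. How high is the barrier, and what are the four lengths C1-C6, H2-O3, N9-C1 and N2-H2 in the picture at the saddle point? The energies are electronic energies at B3LYP-D3/TZVP in the gas phase, each side as the set optimised it, each molecule on its own: the energies and the saddle point come from the RGD1 data set, which assigned the saddle point to this reaction with a trained classifier and reports no path followed from it at a DFT level. Ours are the bond orders (Wiberg, IAO basis) and the IAO charges, at B3LYP-D3(BJ)/def2-SVP on the set's geometries.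

The solution begins with the drawn structures. In the reactants C1 is bonded to N9, and H2 sits on N2. In the products C1 is bonded to C6, and the former H2 sits on O3. Two bonds form, C1-C6 and H2-O3, and two bonds break, N9-C1 and N2-H2. The reacting atoms make a ring of six at the transition state.

From the structures one would expect a demanding step. The forecaster reasoned that the bond from the vinyl carbon to nitrogen should be hard to break, since conjugation was thought to strengthen it. It reasoned that the amide carbonyl should be a poor partner for an incoming carbon. The forecaster expected the proton to be shared between nitrogen and oxygen, because it thought the oxygen would become alkoxide-like. The forecaster pictured the vinyl carbon bridging its two partners, so that its old bond should be strongly stretched.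

For the height, the data set has a 64.3 kcal/mol barrier above the separate reactants. The blind forecast of 58.0 kcal/mol for the barrier came out 6.3 kcal/mol too low. The balance between the two sides is a reaction energy of 14.7 kcal/mol. For the back reaction there is a reverse barrier above the separate products that comes to 49.5 kcal/mol.

The geometry comes next. The optimised saddle point shows lengths of 2.13 Å for C1-C6 and 1.46 Å for H2-O3 and 2.37 Å for N9-C1 and 1.09 Å for N2-H2 at the transition state. On the proton's contact with oxygen: the forecast of 1.25 Å for H2-O3 came out 0.21 Å too short. For the breaking bond at the vinyl carbon, the forecast of 2.05 Å for N9-C1 came out 0.32 Å too short. The bond orders say how much of each change is present in this one picture: N9-C1 has made 76% of its change in bond order, and H2-O3 has made 26% of its change in bond order. Among the two breaking bonds, the bond order of N2-H2 at the transition state, 0.66, is larger than that of N9-C1, 0.28. As to the position of the saddle point, the four forming and breaking bonds have made 42% of their change in bond order on average at the transition state, and this is a central transition state.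

Answer: a barrier of 64.3 kcal/mol above the separate reactants at B3LYP-D3/TZVP; C1-C6 at 2.13 Å and H2-O3 at 1.46 Å and N9-C1 at 2.37 Å and N2-H2 at 1.09 Å at the transition state.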